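Let us put the step on the board: `CC[B:1](CC)[CH2:5]/[CH:3]=[CH:4]/C>>CC[B:1](CC)[C@@H:4](C)[CH:3]=[CH2:5]`. As drawn, from left to right, this step is a 1,3-borotropic shift of an allylboron compound.

The forecaster pictured boron bridging C4 and C5 at once, its empty p orbital reaching across the allyl pi system. Let us read the drawing alongside that thought. On the left, boron carries two ethyl groups and the chain that starts at C5, runs through C3 and ends at C4, with a methyl group on C4. The double bond stands between C3 and C4. On the right, boron sits on C4, next to that methyl group, and C5 has become a methylene end. So B1-C4 forms and B1-C5 breaks, while C3-C4 drops to a single bond and C5-C3 rises to a double bond.

The forecaster reasoned that the same kind of bond breaks and forms here, and that the transition state should therefore sit central. Both boron-carbon distances should be stretched beyond a normal single bond at that point. The forecaster expected B1-C4 to be a little longer than B1-C5 because of the methyl group on C4. On the energy, the forecaster argued that the empty orbital on boron would act as a low-lying acceptor and would keep the cost down. It reasoned too that the bridged arrangement and the partial loss of pi bonding would keep that cost real. The forecaster judged the barrier from those two pulls.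

Now we turn to the calculation. The saddle point carries a single imaginary frequency of 231i cm-1. We look at each side of boron on its own. On the C5 side we have B1-C5 at 1.58 Å at the reactant end of the path and B1-C5 at 1.92 Å at the transition state. The forecast of 2.10 Å for B1-C5 is 0.18 Å longer than the calculated value. The C4 side gives B1-C4 at 1.59 Å at the product end of the path and B1-C4 at 1.75 Å at the transition state. The forecast of 2.20 Å for B1-C4 is 0.45 Å longer than the calculated value. The guess that B1-C4 would be a little longer than B1-C5 does not hold: at the transition state B1-C4 is the shorter bond.

Next we ask how far each bond has come. By bond order is meant the Wiberg bond order in the IAO basis, by charge the IAO charge, at B3LYP-D3(BJ)/def2-SVP. Around boron, the computed saddle point has a B1-C4 bond order of 0.66 at the transition state and a B1-C5 bond order of 0.52. Along the carbon chain it has a C5-C3 bond order of 1.36 and a C3-C4 bond order of 1.19. B1-C4 has made 69% of its change in bond order, while B1-C5 has made 49% of its change in bond order. The two forming and breaking bonds have made 59% of their change in bond order on average, and the blind forecast that the transition state would be central holds: the transition state is central. At the transition state, B1-C5 is less advanced than B1-C4, with a synchronicity of 0.84 at the transition state.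

We can also follow the atoms themselves. Boron shows B1 with a charge of 0.34 e at the reactant end of the path and B1 with a charge of 0.17 e at the transition state. At the carbon it is leaving we find C5 with a charge of -0.38 e at the reactant end of the path and C5 with a charge of -0.30 e at the transition state. At the carbon it is joining we find C4 with a charge of -0.13 e at the reactant end of the path and C4 with a charge of -0.17 e at the transition state.

The last question is how high the climb is. Unless the sentence names something else, read every energy as electronic energy at ωB97X-D/def2-SVP on geometries from B3LYP-D3(BJ)/def2-SVP in the gas phase and every barrier as measured from the reactant at its lowest located minimum. Does the surrounding medium move the climb? At B3LYP-D3(BJ)/def2-SVP, in electronic energy, the SMD (solvation model based on density) continuum model of acetonitrile in place of the gas phase moves the barrier, counted from the reactant at its lowest located minimum, by 0.3 kcal/mol: the two values count as about the same. At B3LYP-D3(BJ)/def2-SVP, in electronic energy, the SMD (solvation model based on density) continuum model of toluene in place of the gas phase moves the barrier, counted from the reactant at its lowest located minimum, by 0.4 kcal/mol: the two values count as about the same. Next we compare the methods on the same structures. With the saddle point and the minima on both sides kept as optimised at B3LYP-D3(BJ)/def2-SVP, the barrier in electronic energy above the reactant at its lowest located minimum in the gas phase comes to 14.0 kcal/mol at B3LYP-D3(BJ)/def2-SVP, 15.8 kcal/mol at B3LYP-D3(BJ)/def2-TZVP, 8.9 kcal/mol at PBE0-D3(BJ)/def2-SVP, 11.8 kcal/mol at ωB97M-V/def2-TZVP and 11.4 kcal/mol at ωB97X-D/def2-SVP. The blind forecast of 20.0 kcal/mol for the barrier in electronic energy above the reactant at its lowest located minimum at ωB97X-D/def2-SVP//B3LYP-D3(BJ)/def2-SVP in the gas phase lies 8.6 kcal/mol over the calculated value.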